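`COC(=O)c1ccc([C@H:5](C)[c:8]2[n:1][o:6][c:4](=O)[o:9]2)cc1>>COC(=O)c1ccc([C@H:5](C)[N:1]=[C:8]=[O:9])cc1.O=[C:4]=[O:6]`

`C[C@@H:5](C(=O)C(F)(F)F)[c:8]1[n:1][o:6][c:4](=O)[o:9]1>>C[C@@H:5](C(=O)C(F)(F)F)[N:1]=[C:8]=[O:9].O=[C:4]=[O:6]`

The two reactions shown share their class: either one, taken from left to right as drawn, is a loss of carbon dioxide from a dioxazolone to an isocyanate (the Lossen type).

What stays the same in the 4-(methoxycarbonyl)phenyl member and the trifluoroacetyl member: each left-hand side is a single molecule built on a five-membered dioxazolone ring, and each right-hand side is two molecules, an isocyanate and carbon dioxide. Ring order on the left: C8, N1, O6, C4, O9. C4 also carries a carbonyl oxygen outside the ring, and the open-chain carbon C5 is attached to C8. On the right, the isocyanate has the chain C5, N1, C8, O9, and carbon dioxide has C4 with O6 and that carbonyl oxygen.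

Bond changes, the same for both members. The right-hand side has one new single bond, C5-N1. Gone from the left-hand side are three bonds: C5-C8, N1-O6 and C4-O9. The ring is gone with them. C8-O9 rises to a double bond in the isocyanate, and O6-C4 rises to a double bond in carbon dioxide.

The one changed group: C5 bears a 4-(methoxycarbonyl)phenyl group in the 4-(methoxycarbonyl)phenyl member and a trifluoroacetyl group in the trifluoroacetyl member. C5 is itself an atom whose bonds change, so the group stands directly on such an atom. Its place is the same on both sides: on C5, which is bonded to C8 on the left-hand side and to N1 on the right-hand side.

Reaction energies are ranked with their signs, the more negative being the lower, and not ranked at 1.0 kcal/mol or less apart; neither the kind of energy nor the level changes: each number is an electronic reaction energy at B3LYP-D3(BJ)/def2-SVP; the same structures, those optimised in the gas phase, are used in both media; one definition serves both members: right-hand side less left-hand side, taken between the separate, relaxed molecules of the two sides.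

Taken in the gas phase, the reaction energy is -40.0 kcal/mol in the 4-(methoxycarbonyl)phenyl member's case and -42.6 kcal/mol in the trifluoroacetyl member's; the two differ by 2.6 kcal/mol, with the trifluoroacetyl member the lower.

In a conductor-like polarizable continuum model of acetonitrile the 4-(methoxycarbonyl)phenyl member shows a reaction energy of -38.7 kcal/mol, the trifluoroacetyl member one of -41.8 kcal/mol; the trifluoroacetyl member's reaction energy is the lower of the two, by 3.1 kcal/mol.

The difference, the trifluoroacetyl member's reaction energy less the 4-(methoxycarbonyl)phenyl member's, is what a formal exchange would cost or give: the trifluoroacetyl member's reaction forwards together with the 4-(methoxycarbonyl)phenyl member's backwards.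

Putting the conductor-like model of acetonitrile in place of the gas phase shifts the 4-(methoxycarbonyl)phenyl member's reaction energy by +1.3 kcal/mol and the trifluoroacetyl member's by +0.8 kcal/mol; the difference reads -2.6 kcal/mol in the gas phase and -3.1 kcal/mol in the conductor-like model of acetonitrile and so changes by 0.5 kcal/mol.

From 190 reactions of this class 269 pairs were formed and counted: by size, reaction energies shift by 1.1 kcal/mol in the median and differences change by 0.2 kcal/mol; eight in ten differences change by no more than 0.5 kcal/mol; ranking is possible in the gas phase for 104 pairs: in the conductor-like model of acetonitrile the ranking comes out the same in 96, opposite in none, too close to call in 8; this pair was itself counted.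

If the pair is a new one of this class, take the difference in the conductor-like model of acetonitrile to be its value in the gas phase: within 0.5 kcal/mol of that value eight times out of ten; of the 104 ranked pairs the ranking survives in 96; for a single reaction energy the median shift is 1.1 kcal/mol, two times the difference's 0.2 kcal/mol or more; the accuracy of the continuum model is not what these counts test.

Held against that rule, this pair's difference changes by 0.5 kcal/mol, within the rule's 0.5 kcal/mol; in the gas phase as in the conductor-like model of acetonitrile, the lower reaction energy belongs to the trifluoroacetyl member.

How often such an estimate holds was counted on some computed cases of the class; for further cases it may hold less often.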